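A forecaster looking at this step has a drawing to go on: the structures, the bonds that change, the level and the medium, and no number from any calculation. The drawing is this one: `CC(C)C(=O)[C@@H]1C[C@H:9]2[CH:2]=[CH:1][C@@H:5]1[N:3]=[N:4]2>>CC(C)C(=O)[C@@H]1C[CH:9]=[CH:2][CH:1]=[CH:5]1.[N:4]#[N:3]`. The step drawn here, read from left to right, is a retro-Diels-Alder loss of dinitrogen from the bicyclic adduct of an azine and an alkene.

Read the reactant from the ketone outward. An isopropyl ketone hangs on a saturated ring carbon. That carbon is joined on one side to C5 and on the other to a methylene group, and the methylene group leads on to C9. C9 and C5 are the two bridgehead carbons. One bridge between them is the pair of nitrogens, N4 and N3, joined by a double bond. The other bridge is the pair of carbons C2 and C1, also joined by a double bond. The carbon ring of the reactant has six atoms. Breaking C9-N4 and N3-C5 sets the two nitrogens free as dinitrogen and leaves that carbon ring behind. In the drawn product C9-C2 rises to a double bond, C5-C1 rises to a double bond, N4-N3 rises to a triple bond and C1-C2 drops to a single bond.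

The forecaster reasoned that the formation of dinitrogen should give the step a very large driving force. Such a step should pass its saddle point early and should look like the reactant there. The two carbon-nitrogen bonds would be stretched at that point but should remain short of complete cleavage. The forecaster judged that the ketone next to C5 would pull on N3-C5 by inductive withdrawal, and that this bond should end a little the longer of the two. The forecaster argued that two strong carbon-nitrogen bonds must stretch at once while the diene is only forming. That double stretching was expected to show plainly in the height of the barrier.

The height of the pass is the next thing to settle. The setting, unless another is named: electronic energy, B3LYP-D3(BJ)/def2-TZVP//B3LYP-D3(BJ)/def2-SVP, the gas phase, with a barrier measured from the reactant at its lowest located minimum. Keeping the structures of the saddle point and of the minima on both sides as B3LYP-D3(BJ)/def2-SVP gave them, the barrier in electronic energy above the reactant at its lowest located minimum in the gas phase is 6.9 kcal/mol at B3LYP-D3(BJ)/def2-SVP, 9.1 kcal/mol at M06-2X/6-311+G(d,p), 9.0 kcal/mol at M06-2X/def2-TZVP, 10.2 kcal/mol at ωB97M-V/def2-TZVP and 5.5 kcal/mol at B3LYP-D3(BJ)/def2-TZVP. The blind forecast of 37.0 kcal/mol for the barrier in electronic energy above the reactant at its lowest located minimum at B3LYP-D3(BJ)/def2-TZVP//B3LYP-D3(BJ)/def2-SVP in the gas phase came out 31.5 kcal/mol too high.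

At B3LYP-D3(BJ)/def2-SVP, in electronic energy, the SMD (solvation model based on density) continuum model of acetonitrile in place of the gas phase raises the barrier, counted from the reactant at its lowest located minimum, by 2.1 kcal/mol. At B3LYP-D3(BJ)/def2-SVP, in electronic energy, the SMD (solvation model based on density) continuum model of toluene in place of the gas phase moves the barrier, counted from the reactant at its lowest located minimum, by 1.0 kcal/mol: the two values count as about the same. Between the two sides of the step the calculation has a -40.9 kcal/mol reaction energy at B3LYP-D3(BJ)/def2-TZVP//B3LYP-D3(BJ)/def2-SVP in the gas phase, in electronic energy, between the separate, relaxed molecules of the two sides.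

Next comes the shape of the saddle point, bond by bond. The path opens with C9-N4 at 1.52 Å at the reactant end of the path and N3-C5 at 1.52 Å. The optimised saddle point has C9-N4 at 1.81 Å at the transition state. The forecast of 2.05 Å for C9-N4 came out 0.24 Å too long. On the other side of the ring stands N3-C5 at 1.83 Å. The forecast of 2.10 Å for N3-C5 came out 0.27 Å too long. C9-N4 at the transition state, 1.81 Å, and N3-C5, 1.83 Å, are about the same.

Bond orders come next. By bond order is meant the Wiberg bond order in the IAO basis, by charge the IAO charge, at B3LYP-D3(BJ)/def2-SVP. The two breaking bonds appear as C9-N4 with a bond order of 0.60 at the transition state and N3-C5 with a bond order of 0.59. Around the carbon ring the same structure carries C9-C2 with a bond order of 1.25, C5-C1 with a bond order of 1.25 and C1-C2 with a bond order of 1.59. Between the two nitrogens stands N4-N3 with a bond order of 2.32.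

What about the course of the step? The path runs in one stage, and along the path N3-C5 and C9-N4 change together. The calculation records a synchronicity of 0.99 at the transition state. How far along is the step at its saddle point? C9-N4 has covered 36% of the way to its product bond order at the transition state, and N3-C5 has covered 37% of the way to its product bond order. On average the two breaking bonds stand at 36% of their change in bond order. The blind forecast that the transition state would be early holds: the saddle point is early.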